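Reading this as a synthetic chemist, I start with what hangs on the reacting atoms in `COC(=O)[N:8]=[N+:5]=[N-:3].C[C:2]#[C:6]C=O>>COC(=O)[n:8]1[n:5][n:3][c:6](C=O)[c:2]1C`. The ester group sits on N8, N3 is the bare end of the nitrogen chain, and N5 stands in the middle of that chain and carries no group. On the other molecule, a methyl group sits on C2 and the aldehyde group sits on C6. As drawn, from left to right, this step is a 1,3-dipolar cycloaddition of an azide to an alkyne. Partner A is `COC(=O)[N:8]=[N+:5]=[N-:3]`, which bears N3, N5 and N8, and partner B is `C[C:2]#[C:6]C=O`, which bears C2 and C6.

Two new bonds have to form, N8-C2 and N3-C6. N8 ends up bonded to the carbon with the methyl group, and N3 ends up bonded to the carbon with the aldehyde group. The drawn product has a ring of five atoms. No bond is drawn as breaking outright.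

The forecaster reasoned that the ester group on N8 would pull density out of partner A and make it the electron acceptor. It mistakenly reasoned that the accepting orbital would be weighted toward N8, whereas in an azide that orbital is weighted toward the bare end, N3. The forecaster also mistook C2 for the donor end of the alkyne, arguing that the aldehyde on C6 should lower the donating orbital of partner B and concentrate it on C2, and that the methyl group should enrich C2 further; in fact C2, β to the aldehyde, is the electron-poor end. On those premises, the strongest pairing would be N8 with C2, and that bond was expected to be further along than N3-C6 at the transition state. The forecaster reasoned that both partners were electron-poor, so the pairing should be somewhat mismatched. The forecaster guessed a value for the barrier and a value for each of the two forming distances.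

At the transition state the reacting atoms form a ring of five atoms, and the first thing to check is the distance across each new bond. The optimised structure has lengths of 2.17 Å for N8-C2 and 2.19 Å for N3-C6 at the transition state. The forecast of 2.15 Å for N8-C2 was 0.02 Å too short, which counts as a hit. On the other distance, the forecast of 2.30 Å for N3-C6 was 0.11 Å too long, which counts as a hit. For comparison, the calculation's product has N8-C2 measuring 1.37 Å at the product end of the path and N3-C6 measuring 1.38 Å.

How far has each bond come? The charges are IAO charges and the bond orders are of Wiberg's kind, in the IAO basis, at B3LYP-D3(BJ)/def2-SVP. The bond order of N8-C2 at the transition state, 0.27, and that of N3-C6, 0.29, are about the same. Put as progress, N8-C2 stands at 22% of its change in bond order at the transition state, and N3-C6 stands at 23% of its change in bond order. The blind forecast that N8-C2 would be further along than N3-C6 at the transition state does not hold: at the transition state, N3-C6 and N8-C2 are about equally far along. Inside the partners, the computed structure has C2-C6 with a bond order of 2.40 at the transition state, N8-N5 with a bond order of 1.37 and N5-N3 with a bond order of 2.18. The saddle point is early, and along the path the bonds change in one stage.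

How high is the climb? Unless something else is named, an energy here is an electronic energy at ωB97X-D/def2-TZVP on geometries from B3LYP-D3(BJ)/def2-SVP in the gas phase and a barrier is counted from the separated molecules. The calculation gives a barrier that comes to 22.2 kcal/mol above the separated molecules, in electronic energy at ωB97X-D/def2-TZVP//B3LYP-D3(BJ)/def2-SVP in the gas phase. The blind forecast of 18.0 kcal/mol for the barrier in electronic energy above the separated molecules at ωB97X-D/def2-TZVP//B3LYP-D3(BJ)/def2-SVP in the gas phase was 4.2 kcal/mol too low.

What does it cost to bend each partner into shape? The electronic distortion energy of partner B at B3LYP-D3(BJ)/def2-SVP in the gas phase, 8.6 kcal/mol, is smaller than that of partner A, 20.8 kcal/mol. The 20.8 kcal/mol of electronic energy to distort partner A, the 8.6 kcal/mol of electronic energy to distort partner B and the electronic interaction energy of -15.7 kcal/mol between them add up to the barrier of 13.7 kcal/mol in electronic energy above the separated molecules at B3LYP-D3(BJ)/def2-SVP in the gas phase.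

Where does the step end? It ends at a -68.8 kcal/mol reaction energy between the separate, relaxed molecules of the two sides, in electronic energy at ωB97X-D/def2-TZVP//B3LYP-D3(BJ)/def2-SVP in the gas phase.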